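`O=C[C:9]([CH:6]=[CH2:8])=[CH2:1].FC(F)[CH:3]=[O:4]`

The ring of reacting atoms at the saddle point has six members, C1, C9, C6, C8, O4 and C3, and the reaction as drawn shows where they come from: `O=C[C:9]([CH:6]=[CH2:8])=[CH2:1].FC(F)[CH:3]=[O:4]>>O=C[C:9]1=[CH:6][CH2:8][O:4][C@H:3](C(F)F)[CH2:1]1`. As drawn, from left to right, this step is a hetero-Diels-Alder reaction of a diene with a heterodienophile. In the diene `[CH2:8]=[CH:6][C:9](=[CH2:1])C=O`, C1 and C8 are the two methylene ends and C9 carries the aldehyde group. In the heterodienophile `[O:4]=[CH:3]C(F)F`, the carbonyl carbon C3 carries the difluoromethyl group and is double-bonded to O4. Two bonds form, C1-C3 and C8-O4. C3-O4 drops to a single bond, as do C1-C9 and C6-C8, while C9-C6 rises to a double bond. The product `O=CC1=CCO[C@H](C(F)F)C1` contains a six-membered ring.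

The saddle point is endo, with the difluoromethyl group as the reference group. It and the minima on both sides were optimised at B3LYP-D3(BJ)/def2-SVP in the gas phase, and B3LYP/def2-SVP and B3LYP/6-31G(d) enter as single points on those structures. How high is the barrier at each of these levels? What does going from the geometry's own level to either of the other two do to it? And what is the reaction energy at each?

Unless something else is named, an energy here is an electronic energy at B3LYP-D3(BJ)/def2-SVP in the gas phase and a barrier is counted from the separated molecules. The first single point keeps the basis set of the geometry's own level: in electronic energy in the gas phase, the change from B3LYP-D3(BJ)/def2-SVP to B3LYP/def2-SVP//B3LYP-D3(BJ)/def2-SVP raises the barrier, counted from the separated molecules, by 7.2 kcal/mol. The second single point differs in basis set as well: in electronic energy in the gas phase, the change from B3LYP-D3(BJ)/def2-SVP to B3LYP/6-31G(d)//B3LYP-D3(BJ)/def2-SVP raises the barrier, counted from the separated molecules, by 6.5 kcal/mol.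

With the shifts in hand, the barriers themselves come next. Starting from the level of the geometry, the calculation gives a barrier of 11.4 kcal/mol above the separated molecules, in electronic energy at B3LYP-D3(BJ)/def2-SVP in the gas phase. The first single point yields a barrier of 18.6 kcal/mol above the separated molecules, in electronic energy at B3LYP/def2-SVP//B3LYP-D3(BJ)/def2-SVP in the gas phase. The second single point puts the saddle point at a barrier of 17.9 kcal/mol above the separated molecules, in electronic energy at B3LYP/6-31G(d)//B3LYP-D3(BJ)/def2-SVP in the gas phase.

Now the reaction energies, in the same order of levels. The structures of both sides give a reaction energy that comes to -37.8 kcal/mol between the separate, relaxed molecules of the two sides, in electronic energy at B3LYP-D3(BJ)/def2-SVP in the gas phase. The first single point yields a reaction energy that comes to -32.5 kcal/mol between the separate, relaxed molecules of the two sides, in electronic energy at B3LYP/def2-SVP//B3LYP-D3(BJ)/def2-SVP in the gas phase. The second single point closes the series with a reaction energy that comes to -32.3 kcal/mol between the separate, relaxed molecules of the two sides, in electronic energy at B3LYP/6-31G(d)//B3LYP-D3(BJ)/def2-SVP in the gas phase.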